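The reaction as drawn is `C1C[N:1](CCN(C)C)CC21CCC(CCC)(CCC)CC2.[CH3:9][Cl:3]>>CCCC1(CCC)CCC2(CC1)CC[N@@+:1](CCN(C)C)([CH3:9])C2.[Cl-:3]`. The substrate consists of a five-membered ring and a six-membered ring that share one spiro carbon, and one carbon of the six-membered ring carries two propyl groups. On the left, N1 carries three carbon substituents: two ring methylene groups and a dimethylaminoethyl chain. That chain ends in a second tertiary nitrogen, which keeps the same bonds on both sides. C9 is a methyl carbon, and Cl3 is its only neighbour apart from hydrogen. On the right, N1-C9 is a new bond, N1 has four carbon substituents and a positive formal charge, C9-Cl3 is lost, and Cl3 stands as chloride. In kind, the step is a halide displacement at carbon by a tertiary amine.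

How high is the saddle point of this step? How does that number vary with the kind of energy, and with the zero of the count? The neural network potential OrbMol v2 yielded both geometries and energies. Here barriers start from the separate molecules, in gas-phase electronic energy, where nothing else is named. This step has a barrier of 22.4 kcal/mol above the separated molecules, in electronic energy. The path began from a single initial conformer.

What happens to this number once the vibrations enter? The treatment of low modes after Grimme gives each vibration an entropy between that of a harmonic oscillator and that of a free rotor, the softer the vibration, the closer to the rotor, while zero-point energy and enthalpy stay harmonic. Free energy (Grimme's treatment of low modes, 298 K, 1 atm) instead of electronic energy lifts the barrier from the separated molecules by 13.0 kcal/mol. This count gives the step a barrier of 35.4 kcal/mol above the separate molecules, in free energy.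

Where does the count begin? The two partners offer a second zero beside the first. A second count for the same saddle point gives a barrier of 25.8 kcal/mol above the complex of both partners, in electronic energy. Put as a gap, counting from the partners' complex instead of the separated molecules puts 3.4 kcal/mol on the electronic barrier. With the kind of energy changed as well, the saddle point carries a barrier of 28.9 kcal/mol above the complex of the two partners, in free energy. The potential imitates ωB97M-V/def2-TZVPD.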